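Start with what the drawing settles, and with nothing else. The 1,3-dioxolan-2-yl member runs as `F[C:2]([CH:5]=[CH2:8])=[CH2:9].C/[N:6]=[CH:7]/C1OCCO1>>C[N:6]1[CH2:8][CH:5]=[C:2](F)[CH2:9][C@H:7]1C1OCCO1`. Its diene is `[CH2:8]=[CH:5][C:2](=[CH2:9])F`, and the ethyl member brings that same diene to the partner `CC/[CH:7]=[N:6]/C`. Fluorine sits on C2, an inner carbon next to the methylene end C9. The other methylene end is C8. A methyl group sits on N6. C7 carries one hydrogen and the group that varies, so the change stands directly on an atom that gains a bond. Two bonds must form, C9-C7 and C8-N6, and a six-membered ring closes. C7-N6, C2-C9 and C5-C8 drop to single bonds, and C2-C5 rises to a double bond.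

What may be inferred before any number is known? The forecaster reasoned that the imine would be the electron-poor partner facing a nucleophilic C9. The forecaster thought that the ethyl group would push electron density into the carbon-nitrogen double bond and that C7 would then be less willing to accept C9. The forecaster argued that the two oxygens of the 1,3-dioxolan-2-yl group would drain density from C7. It reasoned that this should ease formation of C9-C7. The forecaster expected the 1,3-dioxolan-2-yl member to have the lower barrier and guessed how wide the gap would be.

Here the level is ωB97M-V/def2-TZVP//B3LYP-D3(BJ)/def2-SVP in the gas phase, energies are told in electronic energy and a barrier is measured from the separated molecules, save where something else is named. The blind forecast that the 1,3-dioxolan-2-yl member would have the lower barrier holds: the barrier in electronic energy above the separated molecules at ωB97M-V/def2-TZVP//B3LYP-D3(BJ)/def2-SVP in the gas phase for the 1,3-dioxolan-2-yl member, 21.0 kcal/mol, is lower than that for the ethyl member, 23.6 kcal/mol. The width of the gap comes next. The blind forecast of 2.0 kcal/mol for the gap by which the 1,3-dioxolan-2-yl member would lie below the other, both barriers taken in electronic energy above the separated molecules at ωB97M-V/def2-TZVP//B3LYP-D3(BJ)/def2-SVP in the gas phase, came out 0.6 kcal/mol too small, which counts as a hit. What, then, does the change on C7 do to the barrier? The barrier in electronic energy above the separated molecules at ωB97M-V/def2-TZVP//B3LYP-D3(BJ)/def2-SVP in the gas phase of the ethyl member lies 2.6 kcal/mol above that of the 1,3-dioxolan-2-yl member.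

The transition states come next, and their charges need a definition: the bond orders are of Wiberg's kind, in the IAO basis and the charges are IAO charges, at B3LYP-D3(BJ)/def2-SVP. Where on the path do these saddle points lie? The transition state is early in both members. The group stands on C7, so what must be known is the length of the bond that C7 makes to the diene. C9-C7 at the transition state of the ethyl member, 2.54 Å, is longer than that bond at the transition state of the 1,3-dioxolan-2-yl member, 2.31 Å. And the other new bond? C8-N6 at the transition state of the ethyl member, 1.89 Å, is shorter than that bond at the transition state of the 1,3-dioxolan-2-yl member, 2.02 Å. Which bond has come further in the ethyl member? C8-N6 is further along than C9-C7 at the transition state of the ethyl member.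

Where does each step end? The reaction energy in electronic energy between the separate, relaxed molecules of the two sides at ωB97M-V/def2-TZVP//B3LYP-D3(BJ)/def2-SVP in the gas phase for the 1,3-dioxolan-2-yl member, -35.8 kcal/mol, is lower than that for the ethyl member, -32.6 kcal/mol. The method behind the geometries supplies its own pair of barriers: the barrier in electronic energy above the separated molecules at B3LYP-D3(BJ)/def2-SVP in the gas phase for the 1,3-dioxolan-2-yl member, 12.9 kcal/mol, is lower than that for the ethyl member, 18.3 kcal/mol.

Now the charges, atom by atom. On C7, which carries the group, the charge on C7 at the transition state of the 1,3-dioxolan-2-yl member, -0.03 e, is more negative than that at the transition state of the ethyl member, 0.01 e. At the diene ends, the charge on C9 at the transition state of the 1,3-dioxolan-2-yl member, -0.37 e, is more positive than that at the transition state of the ethyl member, -0.40 e, and the charge on C8 at the transition state of the 1,3-dioxolan-2-yl member, -0.17 e, and that at the transition state of the ethyl member, -0.15 e, are about the same. That leaves the nitrogen, where the charge on N6 at the transition state of the 1,3-dioxolan-2-yl member, -0.25 e, is more negative than that at the transition state of the ethyl member, -0.20 e. How does the barrier go with the charge on N6 in this pair?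

In this pair the lower barrier in electronic energy above the separated molecules at ωB97M-V/def2-TZVP//B3LYP-D3(BJ)/def2-SVP in the gas phase goes with the more negative charge on N6 at the transition state.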